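Bonds to make and break, by atom label, for this step: `COC(=O)[C:6]#[N+:4][N-:2]C.c1coc([CH:7]=[O:1])n1>>COC(=O)[C:6]1=[N:4][N:2](C)[C@H:7](c2ncco2)[O:1]1`.

The step drawn here, read from left to right, is a 1,3-dipolar cycloaddition of a nitrile imine to a carbonyl group.

Two bonds have to form: C6-O1 and N2-C7. Nothing breaks outright. C6-N4 drops from a triple to a double bond, and O1-C7 drops to a single bond.

Left-hand molecule first. Its reacting part is a chain of three atoms, C6, N4 and N2, with N4 in the middle. C6 carries a methyl ester group, attached through the ester's carbonyl carbon. N4 carries the formal plus charge and has nothing on it beyond its two chain neighbours. N2 carries the formal minus charge and a methyl group. The two chain ends, C6 and N2, are the atoms that take the new bonds.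

Right-hand molecule: an aldehyde. C7 is the formyl carbon, with one hydrogen, a double bond to O1, and a link to an oxazole ring. That ring has five atoms, and C7 sits on the ring carbon lying between the ring oxygen and the ring nitrogen. The pairing is C6 with O1 and N2 with C7.

New in the product is a five-membered ring of C6, N4, N2, C7 and O1, drawn with no formal charges. C6 now bears the ester group, O1 and N4. N2 bears its methyl group, N4 and C7. C7 is a stereocentre, bearing hydrogen, the oxazole ring, O1 and N2, and is drawn with one defined configuration. The ester group and the oxazole ring are drawn unchanged.

Counted from the separated molecules: electronic energies, gas phase, geometries from B3LYP-D3(BJ)/def2-SVP throughout.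

This step's barrier is 2.2 kcal/mol at B3LYP-D3(BJ)/def2-SVP and 6.0 kcal/mol at ωB97M-V/def2-TZVP: it moves by +3.8 kcal/mol.

The 35 steps of its class computed alike show +2.4 kcal/mol in the median for that change, eight of ten between +1.5 kcal/mol and +4.5 kcal/mol: this step lies inside that span.

What to allow for on a next step of this class computed alike: 2.1 kcal/mol around the barrier at B3LYP-D3(BJ)/def2-SVP with the class's median added, as in eight of ten or more of these steps.

This step's own sum, 4.6 kcal/mol, misses its barrier at ωB97M-V/def2-TZVP by 1.4 kcal/mol: within the allowance; taken as it is, the barrier at B3LYP-D3(BJ)/def2-SVP misses that at ωB97M-V/def2-TZVP by 3.8 kcal/mol; this step is itself among the 35 steps counted.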